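Start with the rings of this molecule: `C[C:2](C)(C)[O:3][C:6](=[O:4])[N:7]1[CH2:1]CN(c2ccc(N3C[C@H](COC(=O)N4O[C@@H]5C=C[C@H]4C5)OC3=O)cc2F)C[CH2:5]1`. A piperazine ring opens the chain, and its far nitrogen is bonded to a benzene ring that carries a fluorine beside that link. Across the benzene ring from the piperazine stands the nitrogen of an oxazolidinone ring. From that ring, a methylene and an oxygen lead through a carbonyl group to a bridged bicycle, which holds a nitrogen-oxygen bond and a carbon-carbon double bond. OrbMol v2, a neural network potential, gave the structures and energies.

Now go to the other piperazine nitrogen, N7. What moves there? No bond forms or breaks: this is a rotation about the carbon-nitrogen bond of a carbamate. You see C6 holding O4 by a double bond and O3 by a single bond, and O3 leads through C2 to a tert-butyl group. On N7 sit the ring carbons C1 and C5. The drawing makes C1 and C5 equivalent: the two ends differ only in how the rest is folded. At the outset C1 stands on the side of O4, and at the finish C5 does.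

What does the drawing leave open? You have to ask how the groups on N7 stand halfway round, what happens to the C6-N7 bond, and what N7 itself does.

Take the groups first. The torsion angle O4-C6-N7-C1 reads 62° at the top, against about 5° at the outset and about 180° at the finish. At the top the dihedral angle O4-C6-N7-C5 comes to -61°; it is about 180° at the outset and about 0° at the finish. At the top both groups on N7 lean toward O4, one on each face of the carbonyl plane. And the bond? At the outset C6-N7 is 1.36 Å, at the top 1.43 Å, at the finish 1.36 Å. What does N7 do? At the outset the total of the bond angles around N7 is 360°, at the top about 330°, at the finish 360°. What about the oxygen side of C6? C6-O3 reads 1.33 Å at the top, against 1.35 Å at the outset and 1.35 Å at the finish. The twist about O3-C6 (zero when flat) keeps the value about 0° from start to end.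

What does the turn cost you? The zero is the starting form, the scale gas-phase electronic energy. The path crosses a saddle point 15.5 kcal/mol above the start. Only one starting conformer was followed. 0.1 kcal/mol parts the two ends, which count as level. The bond can also turn with the nitrogen pyramid inverted; that saddle point was not computed.

Keep in mind the teacher behind these energies. The potential learned from ωB97M-V/def2-TZVPD.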